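Drawn with labels on the reacting atoms, the first reaction is `[O:12]=[CH2:14].C=[C:7](N)[NH:13]C(=O)O>>C=[C:7](N)[O:12][CH2:14][NH:13]C(=O)O` and the second reaction is `[C-:1]#[O+:4].[H]/N=C1\C[CH2:2][C:9]1(C)[OH:5]>>[H]/N=C(\C[CH2:2][CH:1]=[O:4])[C:9](C)=[O:5]`. Both drawings are read here atom by atom, and the discussion takes the first reaction whole before it turns to the second.

The first reaction takes in formaldehyde, `[O:12]=[CH2:14]`. O12 is double-bonded to C14 there, and C14 is otherwise bound to hydrogen alone. Its partner is `C=[C:7](N)[NH:13]C(=O)O`, an open chain built around C7. That carbon holds three groups: a terminal methylene group through a carbon-carbon double bond, an amino group, and N13. N13 bears a hydrogen and a carboxyl group, and the unit from N13 outward is a carbamic acid. Two nitrogen atoms are attached to C7, and the one labelled N13 is the one that takes part in the change. N13-C7 breaks. C14-N13 forms, and C7-O12 forms. C14-O12 drops to a single bond. These four bonds run around a closed path through C7, N13, C14 and O12, and at the transition state these reacting atoms form a ring of four atoms. Formaldehyde ends up inserted between C7 and N13, in the product `C=[C:7](N)[O:12][CH2:14][NH:13]C(=O)O`. O12 now links C7 to C14, and C14 links O12 to N13. The terminal methylene group, the amino group and the carboxyl group are unchanged in the product, and every hydrogen stays on the atom that held it. What is there at the end that was absent at the start is a carbon-oxygen single bond on C7 and a methylene group standing between an oxygen and a nitrogen.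

The level is ωB97M-V/def2-TZVP on geometries from B3LYP-D3(BJ)/def2-SVP in the gas phase throughout; each barrier is counted from the separated molecules. Zero-point and thermal terms come from a frequency calculation at B3LYP-D3(BJ)/def2-SVP, at 298.15 K. For the first reaction, in kcal/mol: 58.9 in electronic energy, 60.3 with zero-point energy, 59.3 as an enthalpy, 71.6 as a free energy (harmonic, 1 atm), 69.7 as a free energy (low modes after Grimme, 1 M).

The second reaction takes in carbon monoxide, `[C-:1]#[O+:4]`, drawn with a triple bond between C1 and O4 and with formal charges of opposite sign on the two atoms. Its partner, `[H]/N=C1\C[CH2:2][C:9]1(C)[OH:5]`, holds a ring of four carbon atoms. One ring carbon carries an imine group, a double bond to a nitrogen that bears a hydrogen. Next to that carbon stands C9, which bears a methyl group and the hydroxyl group O5-H5 and is bonded to the ring methylene C2. A further ring methylene completes the ring between C2 and the imine carbon. C2-C9 breaks, and the ring opens. C2-C1 forms, which attaches carbon monoxide through its carbon to the former ring methylene. O5-H5 breaks and C1-H5 forms, and H5 ends on the carbon of carbon monoxide. C9-O5 rises to a double bond, and C1-O4, triple in the drawing of the starting molecule, stands as a double bond in the product. That product is `[H]/N=C(\C[CH2:2][CH:1]=[O:4])[C:9](C)=[O:5]`, an open chain. At one end of it C1 is an aldehyde carbon holding the former H5 and O4. Two methylene groups, C2 among them, lead from there to the imine carbon, which carries C9, now the carbonyl carbon of a methyl ketone. The imine group itself is unchanged.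

The second reaction's barrier in kcal/mol: electronic energy 63.2; with zero-point energy 61.2; enthalpy 60.6; free energy (harmonic, 1 atm) 70.8; free energy (low modes after Grimme, 1 M) 69.2.

From 1 atm to 1 M both free-energy barriers fall by 1.9 kcal/mol at 298.15 K (RT ln 24.46): in each reaction two molecules become one saddle point. The low modes' treatment after Grimme moves the first reaction's barrier by about +0.1 and the second's by about +0.3 kcal/mol in the last step, apart from the standard state.

The two drawings can be laid over each other in part. In each, the small partner brings a carbon-oxygen multiple bond, and that bond ends one order down as drawn. In each, a bond between heavy atoms of the other partner breaks: a carbon-nitrogen bond in the first reaction, a ring carbon-carbon bond in the second. The drawings part in much else. Both atoms of formaldehyde end with a new bond to a heavy atom of the partner, whereas in carbon monoxide the carbon alone does. The first reaction goes from an open chain to an open chain, and the second opens a ring. The second product holds an aldehyde group and a ketone group, and the first product holds neither.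

Set beside each other, in the second reaction a hydrogen is among the atoms whose bonds form or break, in the first reaction none is; both start from two molecules and end as one; the two are paired because their electronic barriers lie within 5.0 kcal/mol, their heavy atoms within three, they share no molecule and are not of one class. The second reaction's barrier is the higher by 4.3 kcal/mol in electronic energy; in free energy (low modes after Grimme, 1 M) no more than 1.0 kcal/mol lies between the two. Zero-point energy changes the first reaction's barrier less the second's by +3.4, the step to enthalpy by -0.4, the step to free energy by +2.1 and the last step by -0.3 kcal/mol: +4.8 kcal/mol in all, from -4.3 kcal/mol in electronic energy to +0.5 kcal/mol in free energy (low modes after Grimme, 1 M); a plus raises the first reaction's barrier against the second's. Of the four steps zero-point energy moves the gap most; in 57 of every 100 pairs of this kind (a hydrogen at the changing bonds in one reaction alone; both from two molecules to one) chosen as this one is, computed alike, in which one step leads at all, the same step leads. Zero-point energy shifts the second reaction's barrier by -2.0 and the first reaction's by +1.4 kcal/mol; the lower of the two steps is the second reaction's.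

O5-H5, the bond that breaks in the second reaction, sits in the hydroxyl group on C9 of the ring as drawn. Counted off the drawings, the first reaction has eight bonds to hydrogen at its start and the second nine. The first reaction has eight modes above 2,500 cm-1 in the two separate molecules and eight at the saddle point; the second has nine and eight; in both the first count equals the number of bonds to hydrogen atoms; in the second reaction one bond to hydrogen breaks, O5-H5, and one such mode is missing at the saddle point; in the first reaction none breaks and none is missing. The first reaction's zero-point step has -0.3 from the modes above 2,500 cm-1 and +1.7 kcal/mol from all other modes together, the second's -5.5 and +3.5 kcal/mol: the part of the modes above 2,500 cm-1 is the lower in the second reaction. As in 67 of 100 pairs of this kind, the reaction with a hydrogen among the atoms whose bonds form or break has the lower zero-point step; this share is counted over all pairs of the kind, and asks only which zero-point step is the lower. The modes above 2,500 cm-1 are the stretches of the bonds to hydrogen; in the second reaction the hydrogen whose bond breaks has no such stretch at the saddle point, and that stretch's zero-point energy comes off the barrier; all other modes together close again 1.8 kcal/mol of the gap of 5.2 kcal/mol that the modes above 2,500 cm-1 put between the two zero-point steps.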